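`C/[N+:1]([CH2-:3])=[CH:8]/C#N.COC[CH:6]=[CH2:4]>>COC[C@H:6]1[CH2:3][N:1](C)[C@@H:8](C#N)[CH2:4]1`

`C/[N+:1]([CH2-:3])=[CH:8]/C#N.C1CC1[CH:6]=[CH2:4]>>C[N:1]1[CH2:3][C@@H:6](C2CC2)[CH2:4][C@H:8]1C#N`

One class holds both reactions shown: taken from left to right as drawn, either one is a 1,3-dipolar cycloaddition of an azomethine ylide to an alkene.

One group is all that separates the two drawings: the methoxymethyl member carries a methoxymethyl group on C6 of its alkene, and the cyclopropyl member carries a cyclopropyl group there. On the left-hand side of each reaction stand two molecules. One is the azomethine ylide: N1 has the formal positive charge and bears a methyl group; it is double-bonded to C8, which bears the cyano group, and singly bonded to C3, a methylene end with a formal negative charge. The other is the alkene, with C4 as its terminal methylene and C6 as the carbon bearing the group. On the right-hand side stands one molecule, a five-membered ring of N1, C3, C6, C4 and C8, with no formal charges. Two bonds are new there, C8-C4 and C3-C6. C4-C6 drops to a single bond, and the carbon-nitrogen double bond of the ylide is gone, a single bond standing in its place. The changed group sits directly on C6, an atom whose bonds change: on the left an alkene carbon, on the right the ring carbon between C3 and C4. The methoxymethyl group is joined there through its methylene carbon, with the oxygen two bonds from C6; the cyclopropyl group is joined through one of its three ring carbons.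

The four reaction energies are computed at B3LYP-D3(BJ)/def2-SVP for the gas phase; structures are not part of the comparison: reactants and products are those of B3LYP-D3(BJ)/def2-SVP, and so are the harmonic frequencies; a difference of 1.0 kcal/mol or less is too close to call; above that, the lower reaction energy is the more negative or less positive one; a reaction energy is, for both members, the difference between the separate, relaxed molecules of the two sides, left-hand side subtracted from right-hand side; the zero-point-corrected energy of a molecule is its electronic energy together with what its harmonic vibrations hold at absolute zero. In electronic energy, -60.0 kcal/mol is computed as the reaction energy of the methoxymethyl member, -58.3 kcal/mol as that of the cyclopropyl member: the methoxymethyl member is lower in reaction energy by 1.7 kcal/mol. In the zero-point-corrected energy the reaction energy of the methoxymethyl member is -54.4 kcal/mol and that of the cyclopropyl member -53.0 kcal/mol: a difference of 1.4 kcal/mol, and the methoxymethyl member lies lower. The difference, the cyclopropyl member's reaction energy less the methoxymethyl member's, is what a formal exchange would cost or give: the cyclopropyl member's reaction forwards together with the methoxymethyl member's backwards. The methoxymethyl member's reaction energy shifts by +5.6 kcal/mol between electronic energy and the zero-point-corrected energy; the cyclopropyl member's shifts by +5.3 kcal/mol; that takes the difference from +1.7 kcal/mol to +1.4 kcal/mol: a change of 0.3 kcal/mol. In this class, where 381 pairs of 354 reactions are counted, this change of the kind of energy shifts a reaction energy by 5.2 kcal/mol and the difference within a pair by 0.3 kcal/mol, median sizes; in eight pairs out of ten the difference changes by at most 0.6 kcal/mol; a lower member can be named in electronic energy in 298 pairs: in the zero-point-corrected energy the same member is lower in 289, the other in none, and the call is too close in 9; that count includes this pair. Looking ahead to the next pair of this class, take the difference in the zero-point-corrected energy to be its value in electronic energy: within 0.6 kcal/mol of that value eight times out of ten; the ranking is kept in 289 of 298 ranked pairs; single reaction energies are shifted at least twice as much, 5.2 kcal/mol against 0.3 kcal/mol in the median; whether the harmonic treatment is right in itself, these counts do not say. Carried over unchanged, this pair's difference would be off by 0.3 kcal/mol, within the 0.6 kcal/mol allowed; in electronic energy as in the zero-point-corrected energy, the lower reaction energy belongs to the methoxymethyl member.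

How often such an estimate holds was counted on some computed cases of the class; for further cases it may hold less often.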